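Start with what the drawing itself can vouch for, the groups on and next to the reacting atoms: `O=C(C(F)(F)F)[C:2]1=[CH:5][CH2:3]S[CH2:1]1>>O=C(C(F)(F)F)[c:2]1[cH:5][cH:3]s[cH:1]1.[H][H]`. C1 and C3 are ring carbons, each bonded to the ring sulfur, and each gives up one hydrogen, H1 from C1 and H3 from C3. Next to C1 stands C2, which bears the trifluoroacetyl group. Next to C3 stands C5, which bears one hydrogen. The trifluoroacetyl group keeps all its drawn bonds.

As drawn, from left to right, this step is a loss of dihydrogen from a five-membered ring (a 1,4-elimination across the ring).

What has to change to get from one side to the other? C1-H1 breaks, H3-C3 breaks and H3-H1 forms. In the drawn ring, C3-C5 rises to a double bond, C2-C1 rises to a double bond and C5-C2 drops to a single bond. The drawing puts no price on any of this. Before trusting a price, ask where the structures come from. The saddle point and the minima on both sides were optimised at B3LYP-D3(BJ)/def2-SVP in the gas phase, and every other level is a single point on those geometries. Two things now have to be known. How far does the barrier differ from level to level on these same geometries? And how high is it at each level?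

Unless something else is named, barriers are counted from the reactant at its lowest located minimum and given in electronic energy, in the gas phase, at B3LYP-D3(BJ)/def2-SVP. Keep the functional of the geometry's level and exchange its basis set. Set against B3LYP-D3(BJ)/def2-SVP, B3LYP-D3(BJ)/6-31G(d)//B3LYP-D3(BJ)/def2-SVP raises the barrier, counted from the reactant at its lowest located minimum, by 4.5 kcal/mol; both barriers are in electronic energy in the gas phase. Now exchange the functional too, on that same basis set. Set against B3LYP-D3(BJ)/def2-SVP, M06-2X/6-31G(d)//B3LYP-D3(BJ)/def2-SVP raises the barrier, counted from the reactant at its lowest located minimum, by 7.6 kcal/mol; both barriers are in electronic energy in the gas phase. With the shifts in hand, what are the heights themselves? Level after level on the same structures (the saddle point and the minima on both sides, from B3LYP-D3(BJ)/def2-SVP), the barrier in electronic energy above the reactant at its lowest located minimum in the gas phase reads 59.5 kcal/mol at B3LYP-D3(BJ)/def2-SVP, 64.0 kcal/mol at B3LYP-D3(BJ)/6-31G(d) and 67.1 kcal/mol at M06-2X/6-31G(d).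

What remains to be asked is the energy gap between the two sides, the ring compound on the left and the product ring with dihydrogen on the right. The calculation assigns the step a reaction energy of 14.9 kcal/mol between the separate, relaxed molecules of the two sides, in electronic energy at B3LYP-D3(BJ)/def2-SVP in the gas phase. Next stands a reaction energy of 17.5 kcal/mol between the separate, relaxed molecules of the two sides, in electronic energy at B3LYP-D3(BJ)/6-31G(d)//B3LYP-D3(BJ)/def2-SVP in the gas phase. Then comes a reaction energy of 18.8 kcal/mol between the separate, relaxed molecules of the two sides, in electronic energy at M06-2X/6-31G(d)//B3LYP-D3(BJ)/def2-SVP in the gas phase.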